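Two cyano groups and a pyridine ring sit on or next to the reacting atoms of this reaction: `N#C[C:6]1=[C:7](C#N)[C@@:1]2(c3cccnc3)[CH:4]=[CH:8][C@@H:9]1[CH2:2][CH2:11]2>>N#C[c:6]1[c:7](C#N)[c:1](-c2cccnc2)[cH:4][cH:8][cH:9]1.[CH2:2]=[CH2:11]`. The step drawn here, read from left to right, is a retro-Diels-Alder loss of an alkene from a bicyclooctadiene to an arene. What do you have on the left? You have a bicyclic molecule with two bridgehead carbons, C1 and C9, and three bridges of two carbons each between them. Any two of the bridges close a six-membered ring with the bridgeheads. C1 is a quaternary carbon: it carries the pyridine ring, joined through a ring carbon with one carbon between it and the ring nitrogen. C9 carries a hydrogen. Which bridge is which? C7 and C6 form a double bond and each carries one cyano group, with C7 joined to C1 and C6 joined to C9. C4 and C8 form the other double bond and each carries a hydrogen, with C4 joined to C1 and C8 joined to C9. C11 and C2 are two methylene carbons, C11 on C1 and C2 on C9. Which bonds break? C1-C11 and C9-C2 break, the two bonds that tie the saturated bridge to the bridgeheads. That bridge leaves as ethene, and C2-C11 rises to a double bond. What is left? C1, C7, C6, C9, C8 and C4 now form the six-membered ring of the arene: C1-C7, C1-C4, C6-C9 and C9-C8 gain double-bond character, and C7-C6 and C8-C4 become ring bonds of that arene. In it, C9, C8 and C4 each bear one hydrogen, and C1 bears the pyridine ring beside the two cyano groups on C7 and C6. Barriers from the reactant at its lowest located minimum, in electronic energy, in the gas phase, on geometries optimised at B3LYP-D3(BJ)/def2-SVP. From B3LYP-D3(BJ)/def2-SVP to B3LYP-D3(BJ)/def2-TZVP this step's barrier goes from 28.0 kcal/mol to 25.5 kcal/mol: by -2.5 kcal/mol. In its class, 112 steps computed alike, the same change comes to -2.5 kcal/mol in the median and to between -2.8 kcal/mol and -2.1 kcal/mol in eight of ten: this step lies inside that span. A next step of this class computed alike: its barrier at B3LYP-D3(BJ)/def2-SVP plus the class's median, give or take 0.4 kcal/mol, is what to expect at B3LYP-D3(BJ)/def2-TZVP: it held in eight of ten or more of these steps. For this step too the sum came within the allowance: 25.5 kcal/mol, 0.0 kcal/mol from its barrier at B3LYP-D3(BJ)/def2-TZVP; with nothing added the two barriers lie 2.5 kcal/mol apart; this step is one of the 112 steps counted. B3LYP-D3(BJ)/def2-TZVP puts this step's barrier too low: on the same geometries ωB97M-V/def2-TZVP gives 34.9 kcal/mol.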